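`CC(=O)OC[C:7](COC(C)=O)=[C:8]=O.FC(F)(F)[C:5]#[CH:4]>>CC(=O)OC[C:7]1(COC(C)=O)[C:8](=O)[CH:4]=[C:5]1C(F)(F)F`

`O=[C:8]=[C:7](F)F.FC(F)(F)[C:5]#[CH:4]>>O=[C:8]1[C:7](F)(F)[C:5](C(F)(F)F)=[CH:4]1`

Each of the two reactions drawn here, read from left to right, is a [2+2] cycloaddition of a ketene with an alkyne to a cyclobutenone.

Note to self, what stays the same: the alkyne is one molecule in both reactions, `[CH:4]#[C:5]C(F)(F)F`, a terminal alkyne with hydrogen on C4 and the trifluoromethyl group on C5. Both ketenes also share the reacting unit: C7 double-bonded to C8, and C8 double-bonded to the ketene oxygen. The new bonds are the same pair in both reactions. C7-C5 forms, joining the substituted end of the ketene to the alkyne carbon with the trifluoromethyl group, and C8-C4 forms, joining the central ketene carbon to the alkyne carbon with the hydrogen. As drawn, no bond breaks. C7-C8 drops to a single bond, and C4-C5, drawn triple in the alkyne, is drawn double in the product.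

What differs is the group on C7, and it sits directly on a reacting atom, one that gains a bond. The acetoxymethyl member carries two acetoxymethyl groups there, each attached through its methylene carbon, with the ester part further off. The fluoro member carries two fluorine atoms there, bonded straight to C7.

Each product is a four-membered ring, a cyclobutenone. Its ring runs C7, C8, C4, C5 and back to C7. C8 is the carbonyl carbon, C4 keeps its hydrogen, C5 keeps the trifluoromethyl group, and C7 keeps its pair of groups and has no double bond left.

The energies at both levels rest on the geometries optimised at B3LYP-D3(BJ)/def2-SVP; the kind of energy and the medium stay the same throughout: electronic energy, in the gas phase; no lower barrier is named where the two lie within 1.0 kcal/mol; the two barriers have the same kind of zero: the separated molecules.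

The acetoxymethyl member comes to a barrier of 22.8 kcal/mol at B3LYP-D3(BJ)/def2-SVP, the fluoro member to one of 8.3 kcal/mol: the two lie 14.5 kcal/mol apart, and the fluoro member has the lower barrier.

At B3LYP-D3(BJ)/def2-TZVP, the acetoxymethyl member has a barrier of 29.2 kcal/mol and the fluoro member one of 11.0 kcal/mol; the gap is 18.2 kcal/mol, and the lower barrier is the fluoro member's.

Between B3LYP-D3(BJ)/def2-SVP and B3LYP-D3(BJ)/def2-TZVP the two barriers move by +6.4 kcal/mol (the acetoxymethyl member) and +2.7 kcal/mol (the fluoro member); with its sign, as the fluoro member's barrier less the acetoxymethyl member's, the gap reads -14.5 kcal/mol and then -18.2 kcal/mol: a move of 3.7 kcal/mol.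

Among 66 counted pairs that 59 reactions of the class form, the median size of a barrier's move is 2.9 kcal/mol, that of a gap's move 0.9 kcal/mol; 1.4 kcal/mol or less is the move of eight gaps in ten; counted over the 57 pairs whose gap is called at B3LYP-D3(BJ)/def2-SVP: the same order at B3LYP-D3(BJ)/def2-TZVP in 53, the other order in none, too close to call in 4; this pair is one of those counted.

Turning to a further pair of the class, the gap at B3LYP-D3(BJ)/def2-SVP carries over to B3LYP-D3(BJ)/def2-TZVP as it is, within 1.4 kcal/mol in eight cases of ten; a single barrier is another matter: its median move, 2.9 kcal/mol, is at least twice the gap's, 0.9 kcal/mol; how true either level is lies outside these numbers.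

Here the gap moves by 3.7 kcal/mol, which is beyond the allowance of 1.4 kcal/mol; the fluoro member has the lower barrier at B3LYP-D3(BJ)/def2-SVP and at B3LYP-D3(BJ)/def2-TZVP alike: the order holds.

How often such an estimate holds was counted on some computed cases of the class; for further cases it may hold less often.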